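What changes in this ring opening when the acetoxy group is swapped for a tert-butoxy group?

Let us start with the drawings. The acetoxy member is `CC(=O)O[C@@H:4]1[O:3][CH:2]=[C:8]1C` and the tert-butoxy member is `C[C:8]1=[CH:2][O:3][C@@H:4]1OC(C)(C)C`. Each holds a four-membered ring with one oxygen in it. Going round the ring, C4 is bonded to O3, O3 to C2, C2 by a double bond to C8, and C8 back to C4. C8 carries a methyl group in both members. C4 carries a hydrogen and the group that varies, attached through its own oxygen. So the change sits directly on an atom of the bond that is lost.

Here is the acetoxy case with its atoms labelled: `CC(=O)O[C@@H:4]1[O:3][CH:2]=[C:8]1C>>CC(=O)O/[CH:4]=[C:8](\C)[CH:2]=[O:3]`. The O3-C4 bond breaks, C8-C4 rises to a double bond, O3-C2 rises to a double bond, and C2-C8 drops to a single bond.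

The forecaster reasoned that the oxygen attached to C4 should help the O3-C4 bond to break by donating a lone pair into it. The forecaster thought a tert-butoxy oxygen would be a strong donor because the alkyl group would enrich its lone pairs. It expected the acetoxy oxygen to be a much weaker donor because the ester carbonyl would already claim its lone pair. The forecaster concluded that the tert-butoxy member should have the lower barrier, and it guessed a size for the gap.

Barriers are counted from the reactant at its lowest located minimum; unless something else is named they are given in electronic energy, in the gas phase, at ωB97M-V/def2-TZVP//B3LYP-D3(BJ)/def2-SVP. As to the ordering of the two barriers, the blind forecast that the tert-butoxy member would have the lower barrier holds: the barrier in electronic energy above the reactant at its lowest located minimum at ωB97M-V/def2-TZVP//B3LYP-D3(BJ)/def2-SVP in the gas phase for the acetoxy member, 21.5 kcal/mol, is higher than that for the tert-butoxy member, 14.2 kcal/mol. The blind forecast of 3.0 kcal/mol for the gap by which the tert-butoxy member would lie below the other, both barriers taken in electronic energy above the reactant at its lowest located minimum at ωB97M-V/def2-TZVP//B3LYP-D3(BJ)/def2-SVP in the gas phase, came out 4.3 kcal/mol too small.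

Going from one member to the other, the barrier in electronic energy above the reactant at its lowest located minimum at ωB97M-V/def2-TZVP//B3LYP-D3(BJ)/def2-SVP in the gas phase of the acetoxy member lies 7.3 kcal/mol above that of the tert-butoxy member. With the method behind the geometries, the barrier in electronic energy above the reactant at its lowest located minimum at B3LYP-D3(BJ)/def2-SVP in the gas phase for the acetoxy member, 18.0 kcal/mol, is higher than that for the tert-butoxy member, 11.3 kcal/mol.

Now let us look at the two transition states, taking one thing at a time. The bond orders are of Wiberg's kind, in the IAO basis and the charges are IAO charges, at B3LYP-D3(BJ)/def2-SVP. A group on C4 sends us straight to the breaking bond and to that carbon. For this bond and this atom, the two members are about the same in the O3-C4 distance and the charge on C4, all at the transition state. As for where each saddle point sits between reactant and product, the transition state is central in both members. Both steps end in an open chain, and there the reaction energy in electronic energy between the separate, relaxed molecules of the two sides at ωB97M-V/def2-TZVP//B3LYP-D3(BJ)/def2-SVP in the gas phase for the acetoxy member, -26.1 kcal/mol, is higher than that for the tert-butoxy member, -27.3 kcal/mol.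

The other end of the breaking bond is O3. The charge on O3 at the transition state of the tert-butoxy member, -0.49 e, is more negative than that at the transition state of the acetoxy member, -0.45 e.

Does the charge on O3 go along with the barrier?

In this pair the lower barrier in electronic energy above the reactant at its lowest located minimum at ωB97M-V/def2-TZVP//B3LYP-D3(BJ)/def2-SVP in the gas phase goes with the more negative charge on O3 at the transition state.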